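Let us put the reactant `[CH:4]#[C:9]CN/C(O)=[N:1]/C` on the board and see what sits around the reacting atoms. N1 carries a methyl group and is doubly bonded to a carbon that also bears a hydroxyl group and an amino nitrogen. That amino nitrogen is joined through a methylene group to C9, the inner carbon of a terminal alkyne, and C4 is the outer carbon with its single hydrogen. With labels the change is `C/[N:1]=C(\O)NC[C:9]#[CH:4]>>[H]/[C-:4]=[C:9]1\CNC(O)=[N+:1]1C`. N1-C9 forms, and the reacting atoms make a ring of five atoms at the transition state. In the drawn product N1 has a formal positive charge inside the ring, and C4 has a formal negative charge outside it. C9-C4 drops to a double bond.

What would we say from the drawing alone? The forecaster reasoned that nothing would compensate the separation of charge. It thought that the alkyne carbon would be a reluctant partner for a neutral nitrogen, and that the negative charge on C4 would be poorly stabilised. The forecaster argued that sharing the positive charge over the neighbouring atoms should help only somewhat. The product was expected to lie high above the reactant, so the transition state should look like the product and be late. The barrier was expected to be large, standing only a little above that product. With one bond forming and none breaking, the path should run in one stage.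

Now we walk along the path. We fix the conventions: barriers are counted from the minimum at the reactant end of the path; unless something else is named they are given in electronic energy, in the gas phase, at B3LYP-D3(BJ)/def2-SVP. We also need a measure for the new bond: by bond order is meant the Wiberg bond order in the IAO basis.

We stop in the middle of the stretch and look at the gap between nitrogen and alkyne carbon: at 50% of the stretch of the path in which the bonds change the electronic energy at B3LYP-D3(BJ)/def2-SVP in the gas phase is 24.8 kcal/mol above the minimum at the reactant end of the path, with N1-C9 at 2.06 Å (bond order 0.21).

Where is the top? In the calculation the transition state lies at 74% of the stretch of the path in which the bonds change. The climb to it comes out as a barrier of 29.5 kcal/mol in electronic energy above the minimum at the reactant end of the path at B3LYP-D3(BJ)/def2-SVP in the gas phase. A single point on the same geometry gives a barrier of 32.0 kcal/mol in electronic energy above the minimum at the reactant end of the path at ωB97M-V/def2-TZVP//B3LYP-D3(BJ)/def2-SVP in the gas phase.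

Beyond the top we look at the same pair of atoms near the product end: at 99% of the stretch of the path in which the bonds change the electronic energy at B3LYP-D3(BJ)/def2-SVP in the gas phase is 26.4 kcal/mol above the minimum at the reactant end of the path, with N1-C9 at 1.56 Å (bond order 0.79).

Now we settle accounts. On the height, the blind forecast of 40.0 kcal/mol for the barrier in electronic energy above the minimum at the reactant end of the path at B3LYP-D3(BJ)/def2-SVP in the gas phase came out 10.5 kcal/mol too high. As to where the top sits, the blind forecast that the transition state would be late does not hold: judged by how far the bond changes have come, the transition state is central. The forecast that the path would run in one stage holds: the path has a single stage.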